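The forecaster thought at once of a four-membered ring closure between two double bonds, and it reasoned that such a closure should go at a bearable cost only when the two partners are polarized in opposite senses. The structures are quickly read. In the drawing `C[CH:8]=[O:5].C[C:6](N)=[CH2:7]>>C[CH:8]1[O:5][C:6](C)(N)[CH2:7]1` an amino group and a methyl group sit on C6, C7 is a terminal methylene carbon, C8 carries a methyl group and a hydrogen, and O5 is the carbonyl oxygen. Two bonds are made, C7-C8 forms and C6-O5 forms, and the four labelled atoms end up as the ring of an oxetane. To fix the names: partner A is `[CH2:7]=[C:6](C)N`, which bears C6 and C7, and partner B is `C[CH:8]=[O:5]`, which bears O5 and C8.

The forecaster reasoned that the amino group would push electron density onto C7 and make it the attacking carbon. It reasoned likewise that the oxygen would pull density away from C8 and leave that carbon open to attack. The forecaster pictured the event as an attack of C7 on C8, with positive charge building on C6 under the care of the nitrogen lone pair and negative charge expected to rest on O5. It thought that a fully charge-separated species would not survive without a surrounding medium, so the oxygen should close onto C6 within the same step. From this the forecaster concluded that C7-C8 would be partway to a single bond at the saddle point, while C6-O5 would still be long. On the barrier, the forecaster argued that the push and pull should bring the cost below that of an unpolarized closure. It also argued that the cost would stay appreciable, since a small ring is being built, the methyl group on C6 sits near the forming bonds, and the second bond would have to form unaided. On the position, the forecaster judged that one bond well formed and the other trailing, in a reaction expected to release some energy, should make the transition state central.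

Now to what the calculation gives, geometry to begin with. The reacting atoms form a ring of four atoms at the saddle point, and the calculation finds lengths of 1.63 Å for C7-C8 and 2.38 Å for C6-O5 at the transition state. For scale, the finished oxetane has C7-C8 at 1.54 Å at the product end of the path and C6-O5 at 1.47 Å. A word on terms is needed here: by bond order is meant the Wiberg bond order in the IAO basis, by charge the IAO charge, at B3LYP-D3(BJ)/def2-SVP. On that measure, the bond order of C6-O5 at the transition state, 0.17, is smaller than that of C7-C8, 0.81. The calculation also says that along the path C7-C8 changes before C6-O5, and that the path has a single stage. As for the flow of charge, partner A has given up 0.56 e of charge at the transition state. The averaged picture of the two new bonds is this: on average the two forming bonds stand at 51% of their change in bond order at the transition state.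

Then the energies, with the convention stated once: unless something else is named, an energy here is an electronic energy at ωB97M-V/def2-TZVP on geometries from B3LYP-D3(BJ)/def2-SVP in the gas phase, and a barrier is counted from the complex of the two partners. For the climb the calculation gives a barrier of 32.2 kcal/mol in electronic energy above the complex of the two partners at ωB97M-V/def2-TZVP//B3LYP-D3(BJ)/def2-SVP in the gas phase. For the whole step it gives a reaction energy of -7.6 kcal/mol in electronic energy between the minima at the two ends of the path at ωB97M-V/def2-TZVP//B3LYP-D3(BJ)/def2-SVP in the gas phase. What it costs to bend each molecule into its saddle-point shape can be asked as well, and there the electronic distortion energy of partner A at B3LYP-D3(BJ)/def2-SVP in the gas phase, 20.7 kcal/mol, is smaller than that of partner B, 32.2 kcal/mol.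

That leaves the four items of the forecast, one at a time. On the carbon-carbon distance: the blind forecast of 2.05 Å for C7-C8 at the transition state came out 0.42 Å too long. On the carbon-oxygen distance: the forecast of 2.45 Å for C6-O5 came out 0.07 Å too long, which counts as a hit. On the position along the path: the blind forecast that the transition state would be central holds: this is a central transition state. On the height of the climb: the blind forecast of 24.0 kcal/mol for the barrier in electronic energy above the complex of the two partners at ωB97M-V/def2-TZVP//B3LYP-D3(BJ)/def2-SVP in the gas phase came out 8.2 kcal/mol too low.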